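`Cl[C:2](=[CH2:7])[CH:9]=[O:1].C1[CH:4]=[CH:8]1>>Cl[C:2]1=[CH:9][O:1][C@H:8]2C[C@H:4]2[CH2:7]1`

`CC[C:2](=[CH2:7])[CH:9]=[O:1].C1[CH:4]=[CH:8]1>>CC[C:2]1=[CH:9][O:1][C@H:8]2C[C@H:4]2[CH2:7]1`

As drawn, from left to right, either reaction is a hetero-Diels-Alder reaction of a heterodiene with an alkene.

A single substituent separates the two structures: the chloro member bears a chlorine atom on C2, and the ethyl member bears an ethyl group there. In each member the heterodiene is an unsaturated aldehyde, in which C2-C9 links the C7-C2 double bond, with C7 as a terminal methylene carbon, to the aldehyde's C9-O1 double bond. The alkene in both is cyclopropene, whose C4-C8 double bond lies in a three-membered ring. Two bonds form in both reactions, C7-C4 and O1-C8, and no bond breaks. C7-C2, C9-O1 and C4-C8 each drop to a single bond, and C2-C9 rises to a double bond. The changed group sits on C2, an atom that gains no new bond, next to C7, which gains the new bond to C4. Each product is bicyclic: O1, C9, C2, C7, C4 and C8 make a ring of six atoms, fused along C4-C8 to the retained three-membered ring.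

No structure is optimised anew for either level: the geometries are those of B3LYP-D3(BJ)/def2-SVP; a barrier means, for both members, the height above the separated molecules; no lower barrier is named where the two lie within 1.0 kcal/mol; the barriers are told in electronic energy, in the gas phase. The chloro member's barrier stands at 4.6 kcal/mol and the ethyl member's at 8.3 kcal/mol at B3LYP-D3(BJ)/def2-SVP: the two lie 3.7 kcal/mol apart, and the chloro member has the lower barrier. The chloro member comes to a barrier of 7.5 kcal/mol at B3LYP-D3(BJ)/def2-TZVP, the ethyl member to one of 11.5 kcal/mol; the gap is 4.0 kcal/mol, and the lower barrier is the chloro member's. The change from B3LYP-D3(BJ)/def2-SVP to B3LYP-D3(BJ)/def2-TZVP moves the chloro member's barrier by +2.9 kcal/mol and the ethyl member's by +3.2 kcal/mol; the ethyl member's barrier less the chloro member's makes a gap of +3.7 kcal/mol before the change and of +4.0 kcal/mol after, a move of 0.3 kcal/mol. Over 110 counted pairs, made of 138 reactions of this class, 3.7 kcal/mol is the median size of a barrier's move and 0.3 kcal/mol that of a gap's; eight of ten gaps move by 0.6 kcal/mol or less; where the gap is called at B3LYP-D3(BJ)/def2-SVP, in 65 pairs, the order holds at B3LYP-D3(BJ)/def2-TZVP in 63, turns in none and is too close to call in 2; this pair is among those counted. With a further pair of the class in view, take the gap at B3LYP-D3(BJ)/def2-SVP as the estimate of the gap at B3LYP-D3(BJ)/def2-TZVP, usually to within 0.6 kcal/mol; against a gap's 0.3 kcal/mol, a barrier's own median move is 3.7 kcal/mol: twice as much or more; none of these numbers says how accurate either level is. Here the gap moves by 0.3 kcal/mol and so lies within the 0.6 kcal/mol that eight of ten keep; the chloro member has the lower barrier at B3LYP-D3(BJ)/def2-SVP and at B3LYP-D3(BJ)/def2-TZVP alike: the order holds.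

How often such an estimate holds was counted on some computed cases of the class; for further cases it may hold less often.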